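Question: for the addition of `O=[C:7]=[O:9]` to `C[C:2]1=[C:3](C)[CH2:6]1` that gives the acid `CC1=CC1(C)C(=O)O`, say which bonds change and what barrier each level of theory gives for this one saddle point.

Answer: Two bonds have to be made, C2-C7 and O9-H6, and one bond, C6-H6, breaks. The labelled equation is `C[C:2]1=[C:3](C)[CH2:6]1.O=[C:7]=[O:9]>>C[C:2]1([C:7](=O)[OH:9])[C:3](C)=[CH:6]1`. In the ring compound, C2 and C3 are joined by a double bond and each carries a methyl group, while C6 is the ring carbon that holds H6. In the acid, C2 carries the carboxyl group as well as its methyl group. C2-C3 drops to a single bond. C3-C6 rises to a double bond. On the other partner, C7-O9 drops to a single bond, and O9 ends as the hydroxyl oxygen with the former H6 on it. The three-membered ring of carbons is there on both sides of the equation.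

How high is the saddle point of this step, and how much does the answer depend on the level chosen? The convention comes before any number: barriers are counted from the separated molecules; unless something else is named they are given in electronic energy, in the gas phase, at B3LYP-D3(BJ)/def2-SVP. The saddle point and the minima on both sides were optimised at that level, and every other level is a single point on those structures.

For the geometry's own level the calculation finds a barrier in electronic energy above the separated molecules at B3LYP-D3(BJ)/def2-SVP in the gas phase that comes to 35.3 kcal/mol. What does the same functional and basis set give once the dispersion term is left out? The answer is a barrier in electronic energy above the separated molecules at B3LYP/def2-SVP//B3LYP-D3(BJ)/def2-SVP in the gas phase that comes to 40.1 kcal/mol. As for the term itself, at B3LYP-D3(BJ)/def2-SVP, in electronic energy, the D3(BJ) dispersion term lowers the barrier, counted from the separated molecules, by 4.7 kcal/mol.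

Next come the two levels with another functional and another basis set. One of them yields a barrier in electronic energy above the separated molecules at M06-2X/def2-TZVP//B3LYP-D3(BJ)/def2-SVP in the gas phase that comes to 41.5 kcal/mol. Set against B3LYP-D3(BJ)/def2-SVP, M06-2X/def2-TZVP//B3LYP-D3(BJ)/def2-SVP raises the barrier, counted from the separated molecules, by 6.2 kcal/mol, both in electronic energy in the gas phase. The other level returns a barrier in electronic energy above the separated molecules at ωB97M-V/def2-TZVP//B3LYP-D3(BJ)/def2-SVP in the gas phase that comes to 38.5 kcal/mol. Set against B3LYP-D3(BJ)/def2-SVP, ωB97M-V/def2-TZVP//B3LYP-D3(BJ)/def2-SVP raises the barrier, counted from the separated molecules, by 3.2 kcal/mol, both in electronic energy in the gas phase.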